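Let us put on the board what the forecaster could see, and what not. It saw the two drawn structures, the list of bonds that change, the method and the medium. It saw no energy, no optimised geometry, no charge. So we begin where it began, with the drawing.

The reactant is `N[C:2](=[O:9])[C:4](=O)[C:8](N)=O`: a central keto carbon C4 that carries a carbamoyl group on either side, one through C2 and one through C8. The product is `N[C:2]([O:9][C:8](N)=O)=[C:4]=O`. Reading one against the other, C8-O9 forms and C4-C8 breaks. The carbamoyl carbon C8 leaves the central carbon and ends up on O9, the carbonyl oxygen of the other amide. In the drawing C4-C2 rises to a double bond and C2-O9 drops to a single bond, and C4 keeps its own oxygen, so it ends as the middle carbon of a ketene. The reacting atoms C4, C2, O9 and C8 all belong to one molecule, and at the transition state they form a ring of four atoms.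

From this the forecaster reasoned toward three things. It reasoned that a four-centre acyl shift across one carbon should be expensive, with poor overlap inside so small a ring. The forecaster judged the ketene product to be less stable than the reactant, so it expected a transition state on the product side. For the lengths, it expected the breaking carbon-carbon bond to be stretched and the forming carbon-oxygen bond to be the shorter of the two. The forecaster argued that carbon-oxygen bonds are inherently shorter, and that this one should be close to made at such a saddle point. For the barrier, the forecaster pictured the cost of breaking a carbon-carbon sigma bond, which it thought would be paid back only in part by the new carbon-oxygen bond and the nascent ketene.

Now we go to the calculation, and we take the geometry before anything else. The bond that has to go starts as C4-C8 at 1.56 Å at the reactant end of the path. At the saddle point the optimised structure has C4-C8 at 2.42 Å at the transition state. On this distance, the forecast of 2.05 Å for C4-C8 was 0.37 Å too short.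

We turn to the other partial bond of the ring. Here we find C8-O9 at 1.60 Å, and the value it is heading for is C8-O9 at 1.34 Å at the product end of the path. The blind forecast of 1.85 Å for C8-O9 at the transition state was 0.25 Å too long.

How far along is the saddle point in terms of bonding? We need a convention for that question: the charges are IAO charges and the bond orders are of Wiberg's kind, in the IAO basis, at B3LYP-D3(BJ)/def2-SVP. With it, the two partial bonds show a bond order of 0.62 for C8-O9 at the transition state and a bond order of 0.19 for C4-C8. Put as progress, on average the two forming and breaking bonds stand at 69% of their change in bond order. As for where the saddle point lies on the path, the blind forecast that the transition state would be late holds: this is a late transition state.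

The charges on the migrating carbon and on the carbon it leaves are worth a line on the board. The carbamoyl carbon carries 0.38 e on C8 at the reactant end of the path and 0.54 e on C8 at the transition state. The central carbon carries 0.28 e on C4 at the reactant end of the path and -0.05 e on C4 at the transition state.

What remains is the energy, and for that we fix our terms once: unless something else is named, an energy here is an electronic energy at M06-2X/def2-TZVP on geometries from B3LYP-D3(BJ)/def2-SVP in the gas phase, and a barrier is counted from the minimum at the reactant end of the path. Between reactant and ketene product we have a reaction energy in electronic energy between the minima at the two ends of the path at M06-2X/def2-TZVP//B3LYP-D3(BJ)/def2-SVP in the gas phase that comes to 28.9 kcal/mol. For the climb to the four-membered saddle point the computed profile has a barrier in electronic energy above the minimum at the reactant end of the path at M06-2X/def2-TZVP//B3LYP-D3(BJ)/def2-SVP in the gas phase that comes to 69.2 kcal/mol. Set against that figure, the blind forecast of 52.0 kcal/mol for the barrier in electronic energy above the minimum at the reactant end of the path at M06-2X/def2-TZVP//B3LYP-D3(BJ)/def2-SVP in the gas phase was 17.2 kcal/mol too low.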